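Notes to self on the regiochemistry fork for `[CH:8]#[N+:5][CH2-:9]` plus `C/[CH:1]=[CH:6]/C(F)(F)F`.

Start with what is drawn. The three-atom partner has a terminal carbon C8 bearing one hydrogen, triply bonded to N5, which carries the formal positive charge. On the other side of N5 sits C9, a methylene carbon with the formal negative charge. The alkene is C1 and C6, joined by a double bond with trans geometry. C1 carries the methyl group, C6 carries the trifluoromethyl group. So the two ends of the alkene are different, and the two ends of the three-atom partner are different too. That gives two ways of lining them up.

Path 2 is `[CH:8]#[N+:5][CH2-:9].C/[CH:1]=[CH:6]/C(F)(F)F>>C[C@H:1]1[CH2:9][N:5]=[CH:8][C@@H:6]1C(F)(F)F`. Here C8-C6 forms and C9-C1 forms, which puts the imine carbon next to the carbon with the trifluoromethyl group in the product `C[C@H]1CN=C[C@@H]1C(F)(F)F`. Path 1 is `[CH:8]#[N+:5][CH2-:9].C/[CH:1]=[CH:6]/C(F)(F)F>>C[C@H:1]1[CH:8]=[N:5][CH2:9][C@@H:6]1C(F)(F)F`. Here C8-C1 forms and C9-C6 forms, which puts the methylene carbon next to the carbon with the trifluoromethyl group in `C[C@H:1]1[CH:8]=[N:5][CH2:9][C@@H:6]1C(F)(F)F`. Both products are five-membered rings with one carbon-nitrogen double bond, and both keep the methyl and trifluoromethyl groups trans as drawn. In both, the alkene bond between C1 and C6 drops to a single bond.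

Questions to carry through. How long are the two new bonds at each saddle point? How is charge spread over C1 and C6 in each? How high is each barrier from the common zero?

One convention to fix for bonds and charges: by bond order is meant the Wiberg bond order in the IAO basis, by charge the IAO charge, at B3LYP-D3(BJ)/def2-SVP.

Path 2 geometry. The optimised saddle point shows lengths of 2.43 Å for C8-C6 and 2.46 Å for C9-C1 at the transition state of path 2. On the matter of progress, C9-C1 and C8-C6 are about equally far along at the transition state of path 2. The alkene carbons carry -0.22 e on C6 at the transition state of path 2 and -0.13 e on C1.

Path 1 geometry. In this saddle point C8-C1 at the transition state of path 1, 2.35 Å, is shorter than C9-C6, 2.56 Å. The alkene carbons here carry -0.09 e on C1 at the transition state of path 1 and -0.26 e on C6.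

What about the three-atom partner's own ends? There, the two paths are about the same in the charge on C8 and the charge on C9, all at the transition state. Where do the saddle points sit along the way from reactants to ring? According to the calculation, the transition state is early in both paths.

Now energies. Convention for these notes: what follows is electronic energy at ωB97M-V/def2-TZVP on geometries from B3LYP-D3(BJ)/def2-SVP in the gas phase wherever nothing else is named, with each barrier counted from the separated molecules.

Barriers from the common zero: going from path 2 to path 1 lowers the barrier in electronic energy above the separated molecules at ωB97M-V/def2-TZVP//B3LYP-D3(BJ)/def2-SVP in the gas phase by 1.2 kcal/mol, from 5.7 kcal/mol to 4.5 kcal/mol. The verdict that goes with this gap is that path 1 is favoured over path 2, of the paths computed.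

Next, the product side. For the two rings, the reaction energy in electronic energy between the separate, relaxed molecules of the two sides at ωB97M-V/def2-TZVP//B3LYP-D3(BJ)/def2-SVP in the gas phase on path 1, -77.8 kcal/mol, is lower than that on path 2, -76.5 kcal/mol.

Last thing to keep on file is the same pair of barriers on the geometry's own footing, to set beside the gap above: the barrier in electronic energy above the separated molecules at B3LYP-D3(BJ)/def2-SVP in the gas phase on path 2, 2.9 kcal/mol, is higher than that on path 1, 1.8 kcal/mol.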